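`C[C:4](C)=[N+:7]=[N-:5].CS(=O)(=O)[C:3](C)=[CH2:9]`

The bonds to be made are C4-C9 and N5-C3, and none is to be broken, in `C[C:4](C)=[N+:7]=[N-:5].CS(=O)(=O)[C:3](C)=[CH2:9]>>CS(=O)(=O)[C@:3]1(C)[N:5]=[N:7][C:4](C)(C)[CH2:9]1`. As drawn, from left to right, this step is a 1,3-dipolar cycloaddition of a diazo compound to an alkene.

Which molecule brings the diazo group? That is `C[C:4](C)=[N+:7]=[N-:5]`. Its carbon C4 bears two methyl groups and carries no hydrogen, and a double bond joins it to N7. N7 has the formal positive charge, and a second double bond joins it to the terminal N5, which has the formal negative charge.

Which molecule brings the alkene? That is `CS(=O)(=O)[C:3](C)=[CH2:9]`. Its carbon C3 bears a methyl group and a methylsulfonyl group, attached through sulfur. The other alkene carbon, C9, is a methylene end with two hydrogens.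

Which end meets which? The diazo unit offers C4 and N5, and the alkene offers C9 and C3. C4 bonds to the methylene end C9, and the terminal N5 bonds to C3, the carbon with the methylsulfonyl group.

What becomes of the bonds already there? C4-N7 drops to a single bond, and C9-C3 drops to a single bond. N7-N5 is drawn as a double bond on both sides of the arrow, and the product carries no formal charges.

What is new in the product? `CS(=O)(=O)[C@:3]1(C)[N:5]=[N:7][C:4](C)(C)[CH2:9]1` has a five-membered ring, closed by the two new bonds. C4 now bears its two methyl groups, N7 and C9. C3 now bears its methyl group, its methylsulfonyl group, N5 and C9, and it is drawn as a stereocentre with one configuration. C9 is a ring methylene between C3 and C4.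

On geometries from B3LYP-D3(BJ)/def2-SVP throughout: electronic energies in the gas phase, with barriers from the complex of the two partners. The two molecules first bind to a complex that lies 8.5 kcal/mol below them at B3LYP-D3(BJ)/def2-SVP; from the separated molecules the saddle point stands at 1.3 kcal/mol: the barriers here count from the complex, where the climb starts. The depth of the complex is no sharp number here: in a double-zeta basis close partners borrow each other's basis functions, and that lowers both the complex and the transition state by a few kcal/mol against the separated molecules.

The barrier of this step: 9.8 kcal/mol at B3LYP-D3(BJ)/def2-SVP; 11.0 kcal/mol at ωB97M-V/def2-TZVP; the move, +1.2 kcal/mol. The class's own record, 674 steps computed alike: a median move of +2.0 kcal/mol, eight of ten from +1.0 kcal/mol to +3.0 kcal/mol: this step lies inside that span. A next step of this class computed alike: its barrier at B3LYP-D3(BJ)/def2-SVP plus the class's median, give or take 1.0 kcal/mol, is what to expect at ωB97M-V/def2-TZVP: it held in eight of ten or more of these steps. On this step itself 9.8 kcal/mol with the median added gives 11.8 kcal/mol, 0.8 kcal/mol from the 11.0 kcal/mol at ωB97M-V/def2-TZVP: within that allowance; with nothing added the two barriers lie 1.2 kcal/mol apart; this step is itself among the 674 steps counted.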